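`CC[C:3](C)=[N+:9]=[N-:2].C[C:5]#[C:1]Br>>CC[C@@:3]1(C)[N:9]=[N:2][C:1](Br)=[C:5]1C`

`COC(=O)[C:3](C)=[N+:9]=[N-:2].C[C:5]#[C:1]Br>>COC(=O)[C@:3]1(C)[N:9]=[N:2][C:1](Br)=[C:5]1C`

Read from left to right, both reactions drawn here are of one class: each is a 1,3-dipolar cycloaddition of a diazo compound to an alkyne.

The ethyl member and the methoxycarbonyl member share one alkyne, with a methyl group on C5, a bromine atom on C1, and the triple bond C5-C1 between them. They also share a diazo unit made of C3, N9 and N2, drawn with a formal positive charge on N9 and a formal negative charge on N2, and in each member C3 bears a methyl group. In both reactions two bonds form: C3-C5 joins the diazo carbon to the alkyne carbon that bears the methyl group, and N2-C1 joins the terminal nitrogen to the alkyne carbon that bears the bromine. As drawn, no bond breaks. C3-N9 drops to a single bond, and C5-C1 is drawn as a double bond in the products. The one group changed stands on C3: an ethyl group in the ethyl member, a methoxycarbonyl group in the methoxycarbonyl member. It sits directly on an atom at which a new bond forms. Each product is a five-membered ring of C3, N9, N2, C1 and C5, with a double bond N9-N2, and its C3 carries four single bonds.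

Electronic energy and the gas phase apply to every barrier here; which barrier is the lower is said only for gaps over 1.0 kcal/mol; either member's barrier starts from the separated molecules; the geometries come from B3LYP-D3(BJ)/def2-SVP for both levels.

At B3LYP/def2-SVP the barrier is 19.1 kcal/mol for the ethyl member and 23.5 kcal/mol for the methoxycarbonyl member: the two lie 4.4 kcal/mol apart, and the ethyl member has the lower barrier.

At B3LYP-D3(BJ)/def2-SVP, the ethyl member has a barrier of 10.2 kcal/mol and the methoxycarbonyl member one of 14.6 kcal/mol; between the two lies a gap of 4.4 kcal/mol, the ethyl member being the lower.

Going from B3LYP/def2-SVP to B3LYP-D3(BJ)/def2-SVP, the barrier of the ethyl member moves by -8.9 kcal/mol, that of the methoxycarbonyl member by -8.9 kcal/mol: taken as the methoxycarbonyl member's barrier less the ethyl member's, the gap is +4.4 kcal/mol before the change and after, the same to the tenth.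

Taking the counted pairs of the class together, 327 pairs of 313 reactions, a gap moves by 0.7 kcal/mol in the median where a barrier moves by 6.9 kcal/mol (sizes alone), and by 1.8 kcal/mol or less in eight pairs of ten; 238 of the pairs have a gap that is called at B3LYP/def2-SVP: at B3LYP-D3(BJ)/def2-SVP the order is kept in 184 of these, turned round in 11 and too close to call in 43; the count takes in this pair too.

For a further pair of this class, the gap at B3LYP/def2-SVP carries over to B3LYP-D3(BJ)/def2-SVP as it is, within 1.8 kcal/mol in eight cases of ten; against a gap's 0.7 kcal/mol, a barrier's own median move is 6.9 kcal/mol: twice as much or more; these numbers leave aside how near either level comes to the truth.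

The gap of this pair moves by 0.0 kcal/mol, which lies within the 1.8 kcal/mol that covers eight cases of ten; the ethyl member has the lower barrier at B3LYP/def2-SVP and at B3LYP-D3(BJ)/def2-SVP alike: the order holds.

How often such an estimate holds was counted on some computed cases of the class; for further cases it may hold less often.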